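What did the forecaster have in hand, and what was hidden from it? It had the two drawings, `[H]/[N:5]=[CH:6]/OCCC#N` and `N#CCC[O+]=[C-:6][NH2:5]`, the list of bonds that change, and the name of the method. It had no energy, no distance and no bond order. The drawings themselves say this: H6 sits on C6 in the reactant and on N5 in the product. C6-H6 breaks, N5-H6 forms. C6 and N5 are direct neighbours, so the three reacting atoms close a ring of three atoms at the saddle point. In the product C6 is drawn with a formal negative charge next to a formally positive oxygen, and it keeps only its two heteroatom neighbours. The cyanoethyl chain hangs on that oxygen, several bonds away from the migrating hydrogen.

How did the forecaster get from there to a barrier? The forecaster reasoned that a hydrogen passing through so tight a triangle would be bound weakly to both heavy atoms while the pi system is disrupted. It reasoned that the carbene centre at C6 would be only partly formed at that point, so the shift should be costly. The forecaster thought that the amino and alkoxy neighbours would stabilise the carbene, and that this should pull the barrier somewhat down from that of an unstabilised case. The distant cyanoethyl chain was expected to matter only mildly. On the geometry, the forecaster argued that a product lying well above the reactant should give a transition state that looks like the product. The hydrogen was expected to sit closer to nitrogen than to carbon, with the carbon-hydrogen distance stretched well past a normal bond. The nitrogen-hydrogen distance was expected to stay only modestly beyond a normal one.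

What has to be known before any of this can be tested? To begin with, the yardsticks for the two bonds to hydrogen. The optimised structures have C6-H6 at 1.10 Å at the reactant end of the path and N5-H6 at 1.02 Å at the product end of the path. Where does H6 stand between these two limits? At the saddle point the geometry has N5-H6 at 1.30 Å at the transition state. For the forming bond, the forecast of 1.28 Å for N5-H6 is 0.02 Å shorter than the calculated value and counts as a hit. The other side of the triangle is C6-H6 at 1.29 Å. The forecast of 1.40 Å for C6-H6 is 0.11 Å longer than the calculated value and counts as a hit.

Distances alone do not tell how much bonding is left, and a convention is needed for that: by bond order is meant the Wiberg bond order in the IAO basis, by charge the IAO charge, at B3LYP-D3(BJ)/def2-SVP. By that count the calculation finds N5-H6 with a bond order of 0.41 at the transition state and C6-H6 with a bond order of 0.51. The heavy-atom edge of the triangle appears as N5-C6 with a bond order of 1.48. How far along is the exchange as a whole? On average the two forming and breaking bonds stand at 45% of their change in bond order. On the position of the saddle point along the path, the blind forecast that the transition state would be late does not hold: the transition state is central.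

The remaining question is the height of the climb, and an energy means nothing until its terms are fixed: the level is ωB97M-V/def2-TZVP//B3LYP-D3(BJ)/def2-SVP in the gas phase and the energies are given in electronic energy, unless something else is named; a barrier is counted from the minimum at the reactant end of the path. The hydrogen shift then comes out with a barrier in electronic energy above the minimum at the reactant end of the path at ωB97M-V/def2-TZVP//B3LYP-D3(BJ)/def2-SVP in the gas phase that comes to 81.3 kcal/mol. Set against this number, the blind forecast of 70.0 kcal/mol for the barrier in electronic energy above the minimum at the reactant end of the path at ωB97M-V/def2-TZVP//B3LYP-D3(BJ)/def2-SVP in the gas phase lies 11.3 kcal/mol under the calculated value.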